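A: Start with the drawing: `Cc1cc([Si](C)(C)C)c[c:5]([N:4]=[N+:2]=[N-:8])[n:7]1>>Cc1cc([Si](C)(C)C)c[c:5]2[n:4][n:2][n:8][n:7]12`. The azide group hangs on C5 through N4, and N8 is its free end. The ring nitrogen N7 stands next to C5, and the other ring neighbour of N7 carries the methyl group. The trimethylsilyl group stands on a ring carbon bonded to neither C5 nor N7.

B: What has to happen between the two sides?

A: The drawing has N7-N8 as a new bond, and it closes a ring through C5, N4, N2, N8 and N7.

A: The step drawn here, read from left to right, is an azide-tetrazole ring closure.

B: How high is the barrier, then, and what value does it take in each kind of energy? And from which point is it counted?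

A: Unless something else is named, an energy here is an electronic energy at ωB97M-V/def2-TZVP on geometries from B3LYP-D3(BJ)/def2-SVP in the gas phase and a barrier is counted from the reactant at its lowest located minimum. The step has a 19.2 kcal/mol barrier at ωB97M-V/def2-TZVP//B3LYP-D3(BJ)/def2-SVP in the gas phase, in electronic energy, above the reactant at its lowest located minimum.

B: Now bring in the zero-point energy.

A: The same saddle point then shows an 18.8 kcal/mol barrier at ωB97M-V/def2-TZVP//B3LYP-D3(BJ)/def2-SVP in the gas phase, in electronic energy with zero-point energy, above the reactant at its lowest located minimum.

B: And enthalpy?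

A: For that kind of energy the calculation finds an 18.1 kcal/mol barrier at ωB97M-V/def2-TZVP//B3LYP-D3(BJ)/def2-SVP in the gas phase, in enthalpy, above the reactant at its lowest located minimum.

B: Free energy?

A: The step comes out with a 19.8 kcal/mol barrier at ωB97M-V/def2-TZVP//B3LYP-D3(BJ)/def2-SVP in the gas phase, in free energy (harmonic, 1 atm), above the reactant at its lowest located minimum.

B: What happens to the soft vibrations in that count?

A: The treatment after Grimme places the entropy of each vibration between that of a harmonic oscillator and that of a free rotor, with softer vibrations closer to the rotor, while zero-point energy and enthalpy stay harmonic. With it the step has a 19.5 kcal/mol barrier at ωB97M-V/def2-TZVP//B3LYP-D3(BJ)/def2-SVP in the gas phase, in free energy (low modes after Grimme, 1 atm), above the reactant at its lowest located minimum.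

B: And the standard state?

A: The Grimme treatment there gives a 19.5 kcal/mol barrier at ωB97M-V/def2-TZVP//B3LYP-D3(BJ)/def2-SVP in the gas phase, in free energy (low modes after Grimme, 1 M), above the reactant at its lowest located minimum. The harmonic treatment gives a 19.8 kcal/mol barrier at ωB97M-V/def2-TZVP//B3LYP-D3(BJ)/def2-SVP in the gas phase, in free energy (harmonic, 1 M), above the reactant at its lowest located minimum.

B: Only one molecule reacts here, so there are no separated partners. Which other starting point is there?

A: The end of the path itself is one, and the calculation has a 19.2 kcal/mol barrier at ωB97M-V/def2-TZVP//B3LYP-D3(BJ)/def2-SVP in the gas phase, in electronic energy, above the minimum at the reactant end of the path.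

B: Where does the step lead?

A: The step has a reaction energy of -6.8 kcal/mol at ωB97M-V/def2-TZVP//B3LYP-D3(BJ)/def2-SVP in the gas phase, in electronic energy, between the minima at the two ends of the path. It also shows a reaction energy of -1.6 kcal/mol at B3LYP-D3(BJ)/def2-SVP in the gas phase, in electronic energy, between the minima at the two ends of the path.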